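What does the barrier of this step come to in two kinds of calculation, and what do I allow for on a next step of its class?

Let us start with the groups at the reacting atoms, read straight from the drawing: `[CH:1]#[N+:9][NH-:4].CCO[C:3]#[CH:5]>>CCO[c:3]1[cH:1][n:9][nH:4][cH:5]1`. The step drawn here, read from left to right, is a 1,3-dipolar cycloaddition of a nitrile imine to an alkyne.

The nitrile imine is a chain of three heavy atoms: C1, N9 and N4. C1 carries one hydrogen and is joined to N9 by a triple bond. N9 carries the formal positive charge and bears no hydrogen. N4 carries the formal negative charge and one hydrogen. Hydrogen is the only substituent at either end of this chain. The alkyne has two carbons, C3 and C5, joined by a triple bond. C3 carries an ethoxy group, attached through its oxygen. C5 carries one hydrogen and is the terminal carbon.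

Now pair up the ends. Two bonds form, both between the two molecules. C1-C3 forms between the carbon end of the nitrile imine and the alkyne carbon that bears the ethoxy group. N4-C5 forms between the nitrogen end of the nitrile imine and the terminal carbon. No bond breaks: no atom leaves, and every hydrogen stays on the atom that carried it. C1-N9 and C3-C5 are drawn triple on the left and as bonds of the ring on the right. The product is a neutral pyrazole: a new five-membered ring of three carbons and two nitrogens, with the ethoxy group on C3, hydrogen on C1, N4 and C5, and none on N9.

Geometries from B3LYP-D3(BJ)/def2-SVP; on them electronic energies in the gas phase, barriers from the separated molecules. This step's barrier is 11.1 kcal/mol at M06-2X/def2-TZVP and 9.9 kcal/mol at ωB97M-V/def2-TZVP: it moves by -1.2 kcal/mol. That move has a median of -1.5 kcal/mol in its class (103 steps computed alike) and runs from -2.1 kcal/mol to -1.1 kcal/mol in eight of ten: this step lies inside that span. In eight of ten or more of these steps the class's median, added to the barrier at M06-2X/def2-TZVP, gave the barrier at ωB97M-V/def2-TZVP to within 0.6 kcal/mol: on a next step of the class computed alike allow for that much. Tried on this step: 9.6 kcal/mol expected, 9.9 kcal/mol found at ωB97M-V/def2-TZVP: off by 0.3 kcal/mol, inside the allowance.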